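A: Take the step `c1coc([CH2:6]/[CH:8]=[CH:7]\[CH:10]=[CH:3]/[CH:11]=[CH2:1])n1>>c1coc(/[CH:6]=[CH:8]/[CH:7]=[CH:10]\[CH:3]=[CH:11]/[CH3:1])n1`. On the left, C6 is a methylene carbon that carries the oxazole ring on one side and C8, the start of a triene, on the other. At the far end of that chain sits C1, a terminal methylene.

B: And on the right?

A: C1 has become a methyl end by taking up H6, and C6 is now an alkene carbon on the ring. The H6-C6 bond breaks and the H6-C1 bond forms. C6-C8, C7-C10 and C3-C11 each rise to a double bond, while C8-C7, C10-C3 and C11-C1 each drop to a single bond.

B: The step drawn here, read from left to right, is a [1,7]-sigmatropic hydrogen shift.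

B: What would one expect from the structures alone?

A: The forecaster reasoned that the cis internal double bonds would bring C1 within reach of C6. It expected the oxazole ring to lower the barrier somewhat by stabilising the character left on C6. The forecaster judged that the product should be favoured because the new C6-C8 double bond would be conjugated with the ring. It also expected a small gain from the more substituted alkene at the methyl end. The forecaster thought the gain would stay limited because the number of double bonds would stay the same.

B: So how high is the climb?

A: Unless something else is named, an energy here is an electronic energy at ωB97M-V/def2-TZVP on geometries from B3LYP-D3(BJ)/def2-SVP in the gas phase, and a barrier is counted from the reactant at its lowest located minimum. On that footing the calculation gives a barrier of 24.4 kcal/mol in electronic energy above the reactant at its lowest located minimum at ωB97M-V/def2-TZVP//B3LYP-D3(BJ)/def2-SVP in the gas phase. On the height of the climb: the blind forecast of 23.0 kcal/mol for the barrier in electronic energy above the reactant at its lowest located minimum at ωB97M-V/def2-TZVP//B3LYP-D3(BJ)/def2-SVP in the gas phase lies 1.4 kcal/mol under the calculated value and counts as a hit.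

B: Add the zero-point energy.

A: That brings a barrier of 21.6 kcal/mol in electronic energy with zero-point energy above the reactant at its lowest located minimum at ωB97M-V/def2-TZVP//B3LYP-D3(BJ)/def2-SVP in the gas phase.

B: And the enthalpy of activation?

A: It is the heat needed to pass from reactant to saddle point at constant pressure, with zero-point and thermal energy included. Here we arrive at a barrier of 20.8 kcal/mol in enthalpy above the reactant at its lowest located minimum at ωB97M-V/def2-TZVP//B3LYP-D3(BJ)/def2-SVP in the gas phase.

B: Now free energy, with harmonic modes.

A: This step has a barrier of 23.6 kcal/mol in free energy (harmonic, 1 atm) above the reactant at its lowest located minimum at ωB97M-V/def2-TZVP//B3LYP-D3(BJ)/def2-SVP in the gas phase.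

B: And with the other standard state?

A: Next to it stands a barrier of 23.6 kcal/mol in free energy (harmonic, 1 M) above the reactant at its lowest located minimum at ωB97M-V/def2-TZVP//B3LYP-D3(BJ)/def2-SVP in the gas phase.

B: What about the treatment of the low modes?

A: Here we have a barrier of 22.9 kcal/mol in free energy (low modes after Grimme, 1 atm) above the reactant at its lowest located minimum at ωB97M-V/def2-TZVP//B3LYP-D3(BJ)/def2-SVP in the gas phase, and beside it a barrier of 22.9 kcal/mol in free energy (low modes after Grimme, 1 M) above the reactant at its lowest located minimum at ωB97M-V/def2-TZVP//B3LYP-D3(BJ)/def2-SVP in the gas phase.

B: And from the near end of the path itself?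

A: That count comes to a barrier of 19.3 kcal/mol in electronic energy above the minimum at the reactant end of the path at ωB97M-V/def2-TZVP//B3LYP-D3(BJ)/def2-SVP in the gas phase.

B: Where does the step lead?

A: The calculation arrives at a reaction energy in electronic energy between the minima at the two ends of the path at ωB97M-V/def2-TZVP//B3LYP-D3(BJ)/def2-SVP in the gas phase that comes to -5.2 kcal/mol. Beside it stands a reaction energy in electronic energy between the minima at the two ends of the path at B3LYP-D3(BJ)/def2-SVP in the gas phase that comes to -8.3 kcal/mol. Then comes a reaction energy in electronic energy between the separate, relaxed molecules of the two sides at ωB97M-V/def2-TZVP//B3LYP-D3(BJ)/def2-SVP in the gas phase that comes to -5.6 kcal/mol. The blind forecast of -7.0 kcal/mol for the reaction energy in electronic energy between the separate, relaxed molecules of the two sides at ωB97M-V/def2-TZVP//B3LYP-D3(BJ)/def2-SVP in the gas phase lies 1.4 kcal/mol under the calculated value and counts as a hit.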